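Which bonds have to be made and broken in the step `O=[c:4]1[o:2][c:5](-c2cccc(Oc3ccccc3)c2)[n:7][s:3]1>>O=[C:4]=[O:2].c1ccc(Oc2cccc([C:5]#[N+:7][S-:3])c2)cc1`, what stands on each side of it, and what margin belongs on a further step of its class? As drawn, from left to right, this step is a loss of carbon dioxide from a 1,3,4-oxathiazol-2-one to a nitrile sulfide.

Two bonds break, C5-O2 and S3-C4, and no bond forms between atoms that are unbonded in the reactant. The reactant is one neutral molecule with no formal charges, built on a five-membered ring of two carbons, one oxygen, one nitrogen and one sulfur. In that ring, C4 is bonded to O2 and S3 and also carries an exocyclic carbonyl oxygen, while C5 is bonded to O2 and N7, and N7 is bonded to S3. Outside the ring, C5 carries a benzene ring. That benzene ring bears a phenoxy group in the meta position to C5, and the phenoxy oxygen links it to a further benzene ring.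

The product side holds two separate molecules. One is carbon dioxide, in which C4 is bonded only to O2 and the exocyclic oxygen. C4-O2 rises to a double bond. The other is the nitrile sulfide, an open chain of C5, N7 and S3 on the substituted benzene ring. C5-N7 is a triple bond in this molecule. N7 bears a formal positive charge. S3 is the terminal atom of the chain, bonded to N7 alone, and bears a formal negative charge.

One set of geometries, optimised at B3LYP-D3(BJ)/def2-SVP, serves both levels; reaction energies are differences between the separate, relaxed molecules of the two sides; the energies are electronic, in the gas phase. This step's reaction energy is 14.7 kcal/mol at B3LYP-D3(BJ)/def2-SVP and 11.6 kcal/mol at B3LYP-D3(BJ)/def2-TZVP; that is a shift of -3.1 kcal/mol. Over 261 counted steps of this class, the median shift is -2.9 kcal/mol and eight of ten fall between -3.2 kcal/mol and -2.2 kcal/mol; among those counted, this step lies inside that span. For a further step in this class, take 2.9 kcal/mol off its reaction energy at B3LYP-D3(BJ)/def2-SVP to estimate the one at B3LYP-D3(BJ)/def2-TZVP, usually to within 0.7 kcal/mol, as far as that span reaches from the median; it is the shift's spread that the margin measures: how near either level comes to the true value is another matter. Applied to this step, the rule turns 14.7 kcal/mol into 11.8 kcal/mol (less 2.9 kcal/mol), where B3LYP-D3(BJ)/def2-TZVP gives 11.6 kcal/mol; 0.2 kcal/mol apart, inside the margin.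

How often such an estimate holds was counted on some computed cases of the class; for further cases it may hold less often.

On the same geometries the more reliable ωB97M-V/def2-TZVP gives this step a reaction energy of +21.7 kcal/mol.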